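In `C1(=O)N(N=C(c2ccc(c(OC[CH:5]=[CH2:6])[c:9]2)OC)[C@@H]2[C@@H]1CC=CC2)C1CCCCCC1>>c1(OC)ccc([c:9]2[C@H:5]([CH2:6])COc12)C1[C@@H]2[C@@H](C(=O)N(C3CCCCCC3)N=1)CC=CC2` the one bond that has to form is C5-C9, and C6-C5 turns into a single bond; the drawing shows no bond that breaks. C9 is the aryl ring carbon drawn without a hydrogen, the radical centre of the reactant. One of its ring neighbours bears the ether oxygen of the allyl group, and the other bears the carbon of the carbon-nitrogen double bond in the fused bicycle. A methoxy group stands next to the ether oxygen on the aryl ring. C5 is the inner alkene carbon of the allyl group, joined to the oxygen through one methylene, and C6 is the terminal methylene; in the product C6 carries the radical. As drawn, the step is a closure of a five-membered ring by an aryl radical on an allyl group. Two questions about the geometry are open. How far apart are C5 and C9 in the transition state, and how does C6-C5 there compare with the same bond on either side of the step? The computation gives C5-C9 at 2.34 Å at the saddle point, with a C6-C5 distance of 1.34 Å at the saddle. The reactant side shows a C6-C5 separation of 1.32 Å at the start of the path. The product side shows C5-C9 measuring 1.53 Å at the path's product end and C6-C5 measuring 1.49 Å at the path's end. That leaves the energy: how high is the barrier, and where does the step come to rest? For these numbers, the zero is the reactant-side minimum, with gas-phase electronic energy. The energies and coordinates were produced by OrbMol v2 (a neural network potential). This step has a 3.1 kcal/mol barrier. Its balance is a -34.5 kcal/mol reaction energy between the two end minima. The barrier belongs to one starting conformer. The potential imitates ωB97M-V with def2-TZVPD.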